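A: Here is the step as drawn: `Clc1ccc([C@@H:4]2[CH:9]=[CH:1][CH2:7][N:8]=[N:6]2)cc1>>Clc1ccc(/[CH:4]=[CH:9]/[CH:1]=[CH2:7])cc1.[N:8]#[N:6]`. The ring as drawn has six atoms. C4 carries the chlorophenyl ring and one hydrogen, and C7 is a methylene end bonded to C1. N6 sits on C4, N8 sits on C7, and the two nitrogens are doubly bonded to each other.

B: Which bonds have to change?

A: C4-N6 breaks and C7-N8 breaks. C4-C9 rises to a double bond, C1-C7 rises to a double bond, and C9-C1 drops to a single bond. The two nitrogens leave as dinitrogen. As drawn, from left to right, this step is a retro-Diels-Alder loss of dinitrogen from a 3,6-dihydropyridazine to a diene.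

B: What would one expect from the structures alone?

A: The forecaster reasoned that the triple bond of dinitrogen would come at small cost from the nitrogen-nitrogen double bond. It judged the two carbon-nitrogen single bonds to be weak. It also expected the new diene, conjugated with the chlorophenyl ring, to stabilise the organic fragment. The driving force should be large. The forecaster argued that so stable a departing fragment would bring the transition state early. It expected the aryl group on C4 to ease the barrier slightly.

B: How high is the climb, then?

A: The level is ωB97M-V/def2-TZVP//B3LYP-D3(BJ)/def2-SVP in the gas phase and the energies are given in electronic energy, unless something else is named; a barrier is counted from the reactant at its lowest located minimum. The step has a barrier in electronic energy above the reactant at its lowest located minimum at ωB97M-V/def2-TZVP//B3LYP-D3(BJ)/def2-SVP in the gas phase that comes to 9.3 kcal/mol. The blind forecast of 23.0 kcal/mol for the barrier in electronic energy above the reactant at its lowest located minimum at ωB97M-V/def2-TZVP//B3LYP-D3(BJ)/def2-SVP in the gas phase lies 13.7 kcal/mol over the calculated value.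

B: Does the count have another starting point?

A: The path offers one, with a barrier in electronic energy above the minimum at the reactant end of the path at ωB97M-V/def2-TZVP//B3LYP-D3(BJ)/def2-SVP in the gas phase that comes to 10.1 kcal/mol.

B: And what do other levels give on the same geometries?

A: With the saddle point and the minima on both sides kept as optimised at B3LYP-D3(BJ)/def2-SVP, the barrier in electronic energy above the reactant at its lowest located minimum in the gas phase comes to 5.9 kcal/mol at B3LYP-D3(BJ)/def2-SVP, 8.3 kcal/mol at M06-2X/6-311+G(d,p), 9.1 kcal/mol at M06-2X/6-31G(d), 9.4 kcal/mol at PBE0-D3(BJ)/def2-SVP and 9.3 kcal/mol at ωB97M-V/def2-TZVP.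

B: Counted against the level of the geometry?

A: First, going from B3LYP-D3(BJ)/def2-SVP to M06-2X/6-311+G(d,p)//B3LYP-D3(BJ)/def2-SVP, in electronic energy in the gas phase, raises the barrier, counted from the reactant at its lowest located minimum, by 2.4 kcal/mol. Next, going from B3LYP-D3(BJ)/def2-SVP to M06-2X/6-31G(d)//B3LYP-D3(BJ)/def2-SVP, in electronic energy in the gas phase, raises the barrier, counted from the reactant at its lowest located minimum, by 3.1 kcal/mol. Last, going from B3LYP-D3(BJ)/def2-SVP to PBE0-D3(BJ)/def2-SVP//B3LYP-D3(BJ)/def2-SVP, in electronic energy in the gas phase, raises the barrier, counted from the reactant at its lowest located minimum, by 3.4 kcal/mol.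

B: Where does the step lead?

A: The path ends on a reaction energy in electronic energy between the minima at the two ends of the path at ωB97M-V/def2-TZVP//B3LYP-D3(BJ)/def2-SVP in the gas phase that comes to -38.2 kcal/mol. Its two ends also carry a reaction energy in electronic energy between the minima at the two ends of the path at B3LYP-D3(BJ)/def2-SVP in the gas phase that comes to -36.8 kcal/mol. The free molecules show a reaction energy in electronic energy between the separate, relaxed molecules of the two sides at ωB97M-V/def2-TZVP//B3LYP-D3(BJ)/def2-SVP in the gas phase that comes to -40.9 kcal/mol. The blind forecast of -55.0 kcal/mol for the reaction energy in electronic energy between the separate, relaxed molecules of the two sides at ωB97M-V/def2-TZVP//B3LYP-D3(BJ)/def2-SVP in the gas phase lies 14.1 kcal/mol under the calculated value.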